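The bonds to be made and broken are named by the atom labels of the reaction `CC(=O)[C:4]#[N+:9][O-:6].COC(=O)[CH:5]=[CH2:2]>>COC(=O)[C@H:5]1[C:4](C(C)=O)=[N:9][O:6][CH2:2]1`. Two bonds form, C4-C5 and O6-C2. No bond breaks outright as drawn. C5-C2 drops to a single bond, and C4-N9 is drawn triple on the left of the arrow and double on the right.

The partners can be read one at a time. In `CC(=O)[C:4]#[N+:9][O-:6]`, C4 carries the acetyl group and is triply bonded to N9. N9 bears a formal positive charge and is joined to O6, which bears a formal negative charge. C4 and O6 are thus the two ends of a chain of three atoms, and each of them takes up one new bond. In `COC(=O)[CH:5]=[CH2:2]`, C5 carries a hydrogen and the methyl ester group, C2 is the methylene end, and the two share a double bond.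

The pairing is fixed by the drawn product `COC(=O)[C@H:5]1[C:4](C(C)=O)=[N:9][O:6][CH2:2]1`: C4 is joined to C5, and O6 is joined to C2. That closes a ring of five atoms, running C5, C4, N9, O6, C2. The acetyl group stays on C4 and the ester group stays on C5, and C5 is drawn as a stereocentre with a defined configuration. The product is drawn neutral, with the formal charges on N9 and O6 gone.

C4-C5 and O6-C2 form in the same step, over one saddle point, and there the reacting atoms form a ring of five atoms. How high is that saddle point?

Each number in a solvent rests on single points at the gas-phase geometries, in electronic energy at B3LYP-D3(BJ)/def2-SVP, and is set against the gas phase; the barrier is counted from the complex of the two partners; up to 0.5 kcal/mol counts as about the same. The calculation gives a barrier of 15.2 kcal/mol in the gas phase. Acetonitrile lowers the barrier by 1.5 kcal/mol in the conductor-like model and lowers it by 1.5 kcal/mol in SMD. Toluene lowers the barrier by 0.8 kcal/mol in the conductor-like model and lowers it by 0.6 kcal/mol in SMD. Acetonitrile leaves the barrier 0.7 kcal/mol below where toluene leaves it, both in the conductor-like model. The charges are IAO charges. The labelled atoms are C4, N9 and O6 of `CC(=O)[C:4]#[N+:9][O-:6]` and C5 and C2 of `[CH2:2]=[CH:5]C(=O)OC`; at them C4-C5 and O6-C2 form, C5-C2 drops to a single bond, C4-N9 is drawn triple on one side and double on the other, and N9-O6 is drawn single on both sides. At the transition state the labelled atoms bear 0.20 e less charge, signs aside, than at the reactant end of the path. Take 100 steps computed alike whose labelled atoms bear over 0.10 e less charge, signs aside, at the transition state: acetonitrile in the conductor-like model lowers the barrier in 31 of them, leaves it about the same in 38 and raises it in 31; this step is among the 31 with the lower barrier; in SMD acetonitrile lowers this step's barrier.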